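`CO[C:9]1=[CH:6][C@@H:8]2[CH:1]=[C:3](c3ccccc3)[C@H:11]1[C:7](=O)[O:4]2`

Which bonds have to be made and which broken? Two have to break, C11-C7 and C8-O4, and you can find both in the reaction as drawn: `CO[C:9]1=[CH:6][C@@H:8]2[CH:1]=[C:3](c3ccccc3)[C@H:11]1[C:7](=O)[O:4]2>>O=[C:7]=[O:4].CO[c:9]1[cH:11][c:3](-c2ccccc2)[cH:1][cH:8][cH:6]1`. As drawn, from left to right, this step is a retro-Diels-Alder loss of carbon dioxide from the bicyclic adduct of a 2-pyrone and an alkyne.

And which bond is made between atoms that start apart? None: every bond on the product side joins two atoms that are already joined in the reactant.

What is the molecule on the left? It is a bicycle: a six-membered carbon ring, with a lactone bridge of two atoms linking two of its ring carbons. Those two carbons are the bridgeheads C8 and C11, and each carries one hydrogen. C11 is bonded to C7, the carbonyl carbon of the bridge, and C8 is bonded to O4, the ester oxygen of the bridge. Now look at the neighbours of C11. On one side stands C9, which carries a methoxy group and is double-bonded to C6; on the other stands C3, which carries a phenyl group and is double-bonded to C1.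

What do you find on the right? There are two molecules. One is carbon dioxide, made of C7, O4 and the former carbonyl oxygen, and O4-C7 rises to a double bond. The other is a benzene ring with the methoxy group on C9 and the phenyl group on C3, and C11 is the ring carbon between those two. C11-C3, C11-C9, C1-C8 and C8-C6 each gain double-bond character. C3-C1 and C9-C6, drawn double on the left, appear on the right as bonds of the benzene ring.

The energies are electronic, in the gas phase; one set of geometries, optimised at B3LYP-D3(BJ)/def2-SVP, serves both levels; a reaction energy is the difference between the separate, relaxed molecules of the two sides. This step's reaction energy reads -43.4 kcal/mol at M06-2X/def2-TZVP and -40.7 kcal/mol at ωB97M-V/def2-TZVP: the reaction energy shifts by +2.7 kcal/mol. Among the 367 steps counted for this class, the median shift is +2.7 kcal/mol, with eight of ten between +2.4 kcal/mol and +3.2 kcal/mol; among those counted, this step lies inside that span. Given a further step of the class, its reaction energy at M06-2X/def2-TZVP plus 2.7 kcal/mol stands for the one at ωB97M-V/def2-TZVP, allowing 0.5 kcal/mol, as far as that span reaches from the median; it is the shift's spread that the margin measures: how near either level comes to the true value is another matter. On this step -43.4 kcal/mol plus 2.7 kcal/mol gives -40.7 kcal/mol, which is the value computed at ωB97M-V/def2-TZVP to the tenth.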